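At the reactant end of the path stands the beta-lactone `C[C@@]1(Br)COC1=O`, a ring of four atoms. With labels on the reacting atoms, the step as drawn is `C[C@@:2]1(Br)[CH2:5][O:9][C:7]1=O>>C[C:2](Br)=[C:7]=O.[CH2:5]=[O:9]`. As drawn, from left to right, this step is a [2+2] cycloreversion of a beta-lactone to a ketene and a carbonyl compound.

Going round the ring, C2 is bonded to C5, C5 to O9, O9 to C7, and C7 back to C2. C2 carries a methyl group and a bromine atom, C5 is a methylene carbon, and C7 carries the carbonyl oxygen outside the ring. Two of the ring bonds must break, C2-C5 and O9-C7, and they lie opposite each other in the ring, so the ring comes apart into two fragments. The fragment with C2 and C7 keeps the methyl group, the bromine atom and the carbonyl oxygen, and it is the ketene `C[C:2](Br)=[C:7]=O`. The fragment with C5 and O9 is the carbonyl compound `[CH2:5]=[O:9]`. In the ketene, C2-C7 rises to a double bond; in the carbonyl compound, C5-O9 rises to a double bond. C7 ends with two double bonds, one to C2 and one to its oxygen, and C5 keeps its two hydrogens. No atom is added or lost in the step: the atoms of the ring are shared between the two fragments.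

The setting, unless another is named: electronic energy, B3LYP-D3(BJ)/def2-SVP, the gas phase, with a barrier measured from the minimum at the reactant end of the path. Here by bond order is meant the Wiberg bond order in the IAO basis. The path runs in one stage.

What lengths and bond orders do C2-C5 and O9-C7 have along the way, and at what energy? The point at 24% of the stretch of the path in which the bonds change has an electronic energy at B3LYP-D3(BJ)/def2-SVP in the gas phase of 23.8 kcal/mol above the minimum at the reactant end of the path, with 1.63 Å for C2-C5 (bond order 0.92), 1.41 Å for O9-C7 (0.94).

Where does the transition state lie? The transition state lies at 71% of the stretch of the path in which the bonds change. How high does it stand? The climb to this saddle point comes out as a barrier of 58.5 kcal/mol at B3LYP-D3(BJ)/def2-SVP in the gas phase, in electronic energy, above the minimum at the reactant end of the path. Beside it stands a barrier of 62.8 kcal/mol at ωB97M-V/def2-TZVP//B3LYP-D3(BJ)/def2-SVP in the gas phase, in electronic energy, above the minimum at the reactant end of the path. How far have the bond changes come at that saddle point? Judged by how far the bond changes have come at the transition state, 70% on average (under 40% early, over 60% late), the transition state is late; the per cent of the stretch says where it lies on the way, which is another measure.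

The atoms to look at next are again C2 and C5, and O9 and C7. The point at 74% of the stretch of the path in which the bonds change has an electronic energy at B3LYP-D3(BJ)/def2-SVP in the gas phase of 58.2 kcal/mol above the minimum at the reactant end of the path, with 2.19 Å for C2-C5 (bond order 0.30), 2.05 Å for O9-C7 (0.23).

From the point at 74% of that stretch the energy has 24.2 kcal/mol yet to fall to the minimum at the product end of the path. Overall, the step carries a 34.0 kcal/mol reaction energy at B3LYP-D3(BJ)/def2-SVP in the gas phase, in electronic energy, between the minima at the two ends of the path.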